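`O=[C:9]1[CH:6]=[C:4](c2ccoc2)[C@H:3]1F`

Start with what hangs on the reacting carbons. C3 carries a fluorine and a hydrogen, and as drawn it is a stereocentre. Its neighbour C4 carries a furan ring, joined through a furan carbon that stands one atom removed from the furan oxygen. C6 carries a hydrogen, and C9 carries the carbonyl oxygen. These four carbons are bonded in a loop: C9 to C6, C6 to C4, C4 to C3, and C3 back to C9. The starting material is `O=[C:9]1[CH:6]=[C:4](c2ccoc2)[C@H:3]1F`, a small ketone built on a four-membered ring. The ring's one carbon-carbon double bond lies between C6 and C4, and the fluorine-bearing carbon stands right beside the carbonyl carbon.

One molecule goes in and one comes out, with the same atoms, so the step is an isomerisation. C9-C3 breaks, and the ring opens there. C9-C6 rises to a double bond, so C9 ends up with two double bonds, one to its oxygen and one to C6, and that end of the molecule is a ketene. C4-C3 rises to a double bond, and C6-C4 drops to a single bond.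

The product is `O=[C:9]=[CH:6]/[C:4](c1ccoc1)=[CH:3]/F`, an open chain of four carbons with the ketene at one end and the fluorine-bearing double bond at the other. Every group stays on the carbon that carried it. The fluorine and the hydrogen remain on C3, which is now the end carbon of the chain and is a stereocentre no longer. The furan ring remains on C4, which is joined to both C6 and C3. The hydrogen on C6 now stands on the inner carbon of the ketene, and the oxygen remains on C9, at the chain's other end.

This reaction's class has a card, which rests on 30 reactions of our own computing; each is, as drawn, an electrocyclic ring opening of a cyclobutenone to a vinylketene, and has a path that joins its two ends; all of them are computed here along the path that forms the new stereogenic double bond in the (Z) form, and start from a 4-fluorocyclobutenone with a group at position 3. At ωB97M-V/def2-TZVP//B3LYP-D3(BJ)/def2-SVP in the gas phase, all energies are electronic; a barrier counts from the minimum at the reactant end of the path. From 24.6 kcal/mol to 38.5 kcal/mol run the middle eight tenths of the card's barriers; the median of all is 26.0 kcal/mol. As an estimate for a member left out, the median of the others has a mean absolute error of 3.0 kcal/mol; for 77% of the members it lies within two kcal/mol. The card's estimate for this reaction, made without it, comes to 26.0 kcal/mol. The barrier from the calculation itself is 26.3 kcal/mol. Against the card's middle eight tenths this barrier lies inside the span. The estimate came out 0.3 kcal/mol too low, a miss smaller than the card's mean error of 3.0 kcal/mol. At the saddle point, C9-C3 measures 2.07 Å to 2.12 Å in eight of ten of the card's reactions, 2.10 Å by the card's estimate and 2.11 Å in the calculation. The saddle point is central, judged by how far the bond changes have come.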